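`CS[C:4](=[S:1])[O:6][CH2:7]/[CH:2]=[CH:5]/C1CCC1`

In the reactant, C4 carries a methylthio group, a double bond to the sulfur S1 and a single bond to the oxygen O6. O6 sits on C7, the methylene end of an allylic chain, and C7 is joined to C2, which is double-bonded to C5. C5 bears a cyclobutyl ring, a four-membered carbon ring. The step under study is `CS[C:4](=[S:1])[O:6][CH2:7]/[CH:2]=[CH:5]/C1CCC1>>CS[C:4]([S:1][C@H:5](C1CCC1)[CH:2]=[CH2:7])=[O:6]`. As drawn, from left to right, this step is a [3,3] rearrangement of an O-allylic thiono compound to the S-allylic thiolo compound, drawn as one step. S1-C5 forms and O6-C7 breaks. C4-O6 rises to a double bond, while S1-C4 drops to a single bond. C7-C2 rises to a double bond, while C2-C5 drops to a single bond. The product therefore has the cyclobutyl ring and the sulfur on the same carbon, C5, and a vinyl group ends at C7. S1, C4, O6, C7, C2 and C5 make up the reacting ring of six atoms, and at the saddle point they lie roughly as in the boat form of cyclohexane.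

How high is that saddle point above the reactant? How does its height vary with the method used for the energy on unchanged structures? And what energy separates the two ends of the path? To begin, the setting, unless another is named: electronic energy, ωB97M-V/def2-TZVP//B3LYP-D3(BJ)/def2-SVP, the gas phase, with a barrier measured from the reactant at its lowest located minimum. The step faces a barrier that comes to 28.8 kcal/mol in electronic energy above the reactant at its lowest located minimum at ωB97M-V/def2-TZVP//B3LYP-D3(BJ)/def2-SVP in the gas phase.

Other levels can now be applied to the same structures. On the geometries optimised at B3LYP-D3(BJ)/def2-SVP, the saddle point's and those of the minima on both sides, the barrier in electronic energy above the reactant at its lowest located minimum in the gas phase comes to 23.4 kcal/mol at B3LYP-D3(BJ)/def2-SVP, 30.4 kcal/mol at M06-2X/def2-TZVP, 27.4 kcal/mol at ωB97X-D/6-311+G(d,p) and 28.8 kcal/mol at ωB97M-V/def2-TZVP. Set against the level of the geometries, going from B3LYP-D3(BJ)/def2-SVP to M06-2X/def2-TZVP//B3LYP-D3(BJ)/def2-SVP, in electronic energy in the gas phase, raises the barrier, counted from the reactant at its lowest located minimum, by 7.0 kcal/mol. In the same comparison, going from B3LYP-D3(BJ)/def2-SVP to ωB97X-D/6-311+G(d,p)//B3LYP-D3(BJ)/def2-SVP, in electronic energy in the gas phase, raises the barrier, counted from the reactant at its lowest located minimum, by 4.0 kcal/mol.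

There remains the destination of the step, the thiolo compound. The path shows a reaction energy of -9.6 kcal/mol in electronic energy between the minima at the two ends of the path at B3LYP-D3(BJ)/def2-SVP in the gas phase. The step has a reaction energy of -11.2 kcal/mol in electronic energy between the minima at the two ends of the path at ωB97M-V/def2-TZVP//B3LYP-D3(BJ)/def2-SVP in the gas phase.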